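On seeing `N#Cc1ccc(-[n:6]2[n:9][n:7][c:2](-c3ccccc3)[n:8]2)cc1>>N#Cc1ccc([N-:6][N+:8]#[C:2]c2ccccc2)cc1.[N:9]#[N:7]`, the forecaster thought of a ring coming apart. The step drawn here, read from left to right, is a loss of dinitrogen from a 2,5-disubstituted tetrazole to a nitrile imine. The five-membered ring runs N6, N9, N7, C2, N8 and back to N6. N6 carries the cyanophenyl group and C2 carries the phenyl group. Two ring bonds break, C2-N7 and N6-N9, so N9 and N7 leave as dinitrogen, while N6, N8 and C2 stay behind as the three-atom core of the nitrile imine.

The forecaster reasoned that the cost would lie in two sigma bonds of the ring breaking while the new pi bonds had only partly formed. The phenyl group on C2 should spread the character developing at that carbon, and the cyanophenyl group on N6 should stabilise the negative charge gathering on that nitrogen. The forecaster expected both groups to trim the barrier relative to a bare tetrazole. The forecaster argued that the step would be uphill in enthalpy, since the ring would be traded for a high-energy dipole. The forecaster concluded that the transition state would be central. N6-N9 should be the weaker bond and should stretch beyond C2-N7, which would benefit from the phenyl conjugation at C2. The forecaster expected N6-N9 to end slightly longer than C2-N7 at the transition state.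

Here the structures give way to the calculation. The path runs in one stage, across a saddle point with a single imaginary frequency of 408i cm-1. Of the stretching of the two breaking bonds in the imaginary mode, C2-N7 makes up 88%. The height of that saddle point is the next question. Energies are given in enthalpy at M06-2X/def2-TZVP//B3LYP-D3(BJ)/def2-SVP in the gas phase, unless something else is named, and a barrier is counted from the minimum at the reactant end of the path. With the saddle point and the minima on both sides kept as optimised at B3LYP-D3(BJ)/def2-SVP, the barrier in enthalpy above the minimum at the reactant end of the path in the gas phase comes to 33.4 kcal/mol at B3LYP-D3(BJ)/def2-SVP, 29.8 kcal/mol at B3LYP-D3(BJ)/def2-TZVP, 41.9 kcal/mol at PBE0-D3(BJ)/def2-SVP, 41.8 kcal/mol at ωB97M-V/def2-TZVP and 39.9 kcal/mol at M06-2X/def2-TZVP. The blind forecast of 38.0 kcal/mol for the barrier in enthalpy above the minimum at the reactant end of the path at M06-2X/def2-TZVP//B3LYP-D3(BJ)/def2-SVP in the gas phase came out 1.9 kcal/mol too low, which counts as a hit. The balance of the whole step comes to a reaction energy of 10.4 kcal/mol in enthalpy between the minima at the two ends of the path at M06-2X/def2-TZVP//B3LYP-D3(BJ)/def2-SVP in the gas phase. Three further calculations concern the barrier. Going from the gas phase to the SMD (solvation model based on density) continuum model of acetonitrile at B3LYP-D3(BJ)/def2-SVP, in electronic energy, raises the barrier, counted from the reactant at its lowest located minimum, by 2.1 kcal/mol. Going from the gas phase to the SMD (solvation model based on density) continuum model of toluene at B3LYP-D3(BJ)/def2-SVP, in electronic energy, raises the barrier, counted from the reactant at its lowest located minimum, by 1.5 kcal/mol. Going from the gas phase to a conductor-like polarizable continuum model of toluene at B3LYP-D3(BJ)/def2-SVP, in electronic energy, moves the barrier, counted from the reactant at its lowest located minimum, by 0.6 kcal/mol, which counts as about the same.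

The geometry starts from the intact ring, which has a C2-N7 distance of 1.37 Å at the reactant end of the path and an N6-N9 distance of 1.34 Å. The optimised saddle point has a C2-N7 distance of 1.78 Å at the transition state. The forecast of 2.00 Å for C2-N7 came out 0.22 Å too long. The nitrogen-nitrogen side of the ring shows an N6-N9 distance of 2.23 Å, and the forecast of 2.08 Å for N6-N9 came out 0.15 Å too short, which counts as a hit.

Bonding comes next. By bond order is meant the Wiberg bond order in the IAO basis, by charge the IAO charge, at B3LYP-D3(BJ)/def2-SVP. The bond order of C2-N7 at the transition state, 0.52, is larger than that of N6-N9, 0.28. Beside these two stand C2-N8 with a bond order of 1.85 at the transition state and N9-N7 with a bond order of 2.56, bonds that remain in the nitrile imine and in the dinitrogen. On the nitrogen with the cyanophenyl group, the calculation sets a charge of 0.15 e on N6 at the reactant end of the path against a charge of -0.17 e on N6 at the transition state. The departing pair of nitrogens shows a charge of -0.20 e on N7 at the reactant end of the path against a charge of -0.03 e on N7 at the transition state, and its partner atom has a charge of -0.09 e on N9 at the reactant end of the path against a charge of -0.01 e on N9 at the transition state. The carbon that carries the phenyl group has a charge of 0.18 e on C2 at the reactant end of the path against a charge of 0.13 e on C2 at the transition state.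

How far has each breaking bond come? The pair shows a synchronicity of 0.87 at the transition state. C2-N7 has covered 60% of the way to its product bond order at the transition state, and N6-N9 has covered 78% of the way to its product bond order. The two breaking bonds have made 69% of their change in bond order on average. The blind forecast that the transition state would be central does not hold: the transition state is late.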